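Exchange the group on one carbon of a triple bond, and what becomes of the barrier to closing a ring there, and which of the two new bonds registers the exchange? The drawn structures come before any answer. The oxazol-2-yl member runs as `[CH:8]#[N+:7][NH-:5].c1coc([C:9]#[CH:2])n1>>c1coc(-[c:9]2[nH:5][n:7][cH:8][cH:2]2)n1`, and the pentafluorophenyl member as `[CH:8]#[N+:7][NH-:5].Fc1c(F)c(F)c([C:9]#[CH:2])c(F)c1F>>Fc1c(F)c(F)c(-[c:9]2[nH:5][n:7][cH:8][cH:2]2)c(F)c1F`. Both share the molecule `[CH:8]#[N+:7][NH-:5]`, in which C8 is triple-bonded to N7, N7 carries the formal plus charge, and N5 carries the formal minus charge and a hydrogen. In the other reactant, C2 carries a hydrogen and C9 carries the group. Two bonds form, C8-C2 and N5-C9, and a five-membered ring closes.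

One thing differs: the group on C9. The oxazol-2-yl group is a five-membered ring attached through the carbon between its nitrogen and its oxygen, and the pentafluorophenyl group is a six-membered carbon ring bearing five fluorines. C9 is an atom that gains a bond, so the exchange sits directly on a reacting atom. Three things have to be known. Does the barrier register the exchange? Does the effect stay at N5-C9, or does it reach C8-C2? Do the two bonds keep pace?

An energy needs a convention. The setting, unless another is named: electronic energy, ωB97M-V/def2-TZVP//B3LYP-D3(BJ)/def2-SVP, the gas phase, with a barrier measured from the separated molecules. In the calculation, from the pentafluorophenyl member to the oxazol-2-yl member the barrier in electronic energy above the separated molecules at ωB97M-V/def2-TZVP//B3LYP-D3(BJ)/def2-SVP in the gas phase goes down by 1.4 kcal/mol, from 7.4 kcal/mol to 6.0 kcal/mol.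

Next, the saddle points themselves. N5-C9 is the bond that ends on the carbon bearing the group. How long is it in each member? N5-C9 at the transition state of the oxazol-2-yl member, 2.36 Å, is shorter than that bond at the transition state of the pentafluorophenyl member, 2.52 Å. C8-C2 ends on C2, the neighbour of C9. Does the exchange reach that bond as well? C8-C2 at the transition state of the oxazol-2-yl member, 2.37 Å, is longer than that bond at the transition state of the pentafluorophenyl member, 2.28 Å.

Lengths leave open how much of each bond exists at that point. Bond orders are Wiberg bond orders in the IAO basis, at B3LYP-D3(BJ)/def2-SVP. Taking the two forming bonds as a pair, the mean share of their change in bond order that the two forming bonds have made at the transition state of the pentafluorophenyl member, 16%, and that at the transition state of the oxazol-2-yl member, 16%, are about the same. Where on the path do the saddle points stand? The transition state is early in both members.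

The next thing to know is how evenly the two bonds change. The synchronicity at the transition state of the oxazol-2-yl member, 0.95, is larger than that at the transition state of the pentafluorophenyl member, 0.84. At the transition state of the oxazol-2-yl member, C8-C2 and N5-C9 are about equally far along.

Where does each step end? The reaction energy in electronic energy between the separate, relaxed molecules of the two sides at ωB97M-V/def2-TZVP//B3LYP-D3(BJ)/def2-SVP in the gas phase for the pentafluorophenyl member, -112.6 kcal/mol, is higher than that for the oxazol-2-yl member, -117.3 kcal/mol.

A sceptic also asks what the method used for the geometries says of the two barriers. The barrier in electronic energy above the separated molecules at B3LYP-D3(BJ)/def2-SVP in the gas phase for the pentafluorophenyl member, 3.7 kcal/mol, and that for the oxazol-2-yl member, 2.9 kcal/mol, are about the same.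

Which distance at the transition state goes with the barrier in this pair?

In this pair the lower barrier in electronic energy above the separated molecules at ωB97M-V/def2-TZVP//B3LYP-D3(BJ)/def2-SVP in the gas phase goes with the longer C8-C2 distance at the transition state.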